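In `C=[C-:1]/[NH+:7]=[CH:9]/O.C[CH3:3]>>C=[C:1]([NH:7][CH2:9]O)[CH2:3]C`, a methylene end sits on C1, a hydroxy group on C9 and a methyl group on C3. The bonds that change in this step: a carbon-carbon bond forms, a carbon-hydrogen bond forms, a carbon-hydrogen bond breaks and a carbon-nitrogen double bond becomes a single bond; the members of its class, steps that start from two molecules, drawn from a public data set and recomputed here, share this pattern. For the class it counts which bonds change and which of them share an atom, nothing else in the molecules; no member has more than 10 non-hydrogen atoms. The molecule with the charges is an open chain of five heavy atoms: C1 carries a formal negative charge, its neighbour N7 carries a formal positive charge and one hydrogen, and C9 is doubly bonded to N7 and carries one hydrogen of its own. The formal charges cancel, and the molecule is neutral overall. Its partner is ethane, in which C3 is one of the two carbons and H3 is one of the three hydrogens on C3. C1 is joined to C9 only through N7, and these two carbons of the chain are the ones that take up new bonds. C3-H3 breaks, and its two atoms go to different carbons of the chain: C3-C1 forms at the carbon with the negative charge, and C9-H3 forms at the carbon of the double bond to nitrogen. C9-N7 drops to a single bond. The product is one open chain with no formal charges: C1 now bears an ethyl group, and C9 bears two hydrogens and the hydroxy group. Gas phase, electronic energies, barriers from the separated molecules; the geometries come from B3LYP-D3(BJ)/def2-SVP. Between B3LYP-D3(BJ)/def2-SVP and ωB97M-V/def2-TZVP this step's barrier moves by +4.5 kcal/mol: from 29.4 kcal/mol to 33.9 kcal/mol. In its class, 78 steps computed alike, the same change comes to +3.1 kcal/mol in the median and to between +1.0 kcal/mol and +6.3 kcal/mol in eight of ten: this step lies inside that span. The class moves by +3.1 kcal/mol in the median, by less than its allowance; on a single step the median may help or not; for a next step of this class computed alike, add the class's median to its barrier at B3LYP-D3(BJ)/def2-SVP and allow 3.2 kcal/mol either way for the barrier at ωB97M-V/def2-TZVP: of the steps counted, eight of ten or more bear that out. This step's own barriers, 29.4 kcal/mol at B3LYP-D3(BJ)/def2-SVP and 33.9 kcal/mol at ωB97M-V/def2-TZVP, differ by 4.5 kcal/mol; adding the median gives 32.5 kcal/mol and leaves 1.4 kcal/mol: within the allowance. This step belongs to the 78 steps counted.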